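`C/[N:3]=[CH:6]/[C:8](C1CCC1)=[C:2](/C)[CH3:7]>>C[NH:3]/[CH:6]=[C:8](/C1CCC1)[C:2](C)=[CH2:7]`

`C/[N:3]=[CH:6]/[C:8](Cl)=[C:2](/C)[CH3:7]>>C[NH:3]/[CH:6]=[C:8](/Cl)[C:2](C)=[CH2:7]`

The two reactions drawn here belong to one class: read from left to right, each is a [1,5] sigmatropic shift of hydrogen from a methyl group, cis to the imine carbon and facing the lone pair of nitrogen, to the nitrogen of a 1-azadiene, giving a dienamine.

The cyclobutyl member and the chloro member share the same five-atom reacting chain, so one walk along it serves for both. N3 carries a methyl group and is doubly bonded to C6. C6 carries one hydrogen and is singly bonded to C8, and C8 is doubly bonded to C2. C2 holds two methyl groups, and one of them is C7, the carbon that carries H7. As drawn, H7-N3 forms and H7-C7 breaks. Along the chain, C7-C2 rises to a double bond, C2-C8 drops to a single bond, C8-C6 rises to a double bond and C6-N3 drops to a single bond. The one change is the group on C8: a cyclobutyl group in the cyclobutyl member, a chlorine atom in the chloro member. The cyclobutyl group is a saturated ring of four carbons, attached through one of them. C8 is the middle atom of the chain, bonded to neither N3 nor C7, and it keeps the same three neighbours from start to finish. Each product has the former H7 on N3, C6 doubly bonded to C8, the changed group still on C8, and C2 carrying a methyl group and the new methylene end C7.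

Each structure is the one optimised at B3LYP-D3(BJ)/def2-SVP, whatever the level of its energy; the two barriers have one kind of zero: the reactant at its lowest located minimum; two barriers that lie 1.0 kcal/mol or less apart count as too close to call; every barrier below is an electronic energy in the gas phase.

At B3LYP-D3(BJ)/def2-SVP the barrier is 23.8 kcal/mol for the cyclobutyl member and 26.2 kcal/mol for the chloro member; between the two lies a gap of 2.4 kcal/mol, the cyclobutyl member being the lower.

The barriers at ωB97M-V/def2-TZVP are 27.7 kcal/mol for the cyclobutyl member and 30.0 kcal/mol for the chloro member: the cyclobutyl member has the lower one, by 2.3 kcal/mol.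

The cyclobutyl member's barrier moves by +3.9 kcal/mol from B3LYP-D3(BJ)/def2-SVP to ωB97M-V/def2-TZVP, the chloro member's by +3.8 kcal/mol; the chloro member's barrier less the cyclobutyl member's makes a gap of +2.4 kcal/mol before the change and of +2.3 kcal/mol after, a move of 0.1 kcal/mol.

With 59 pairs of 47 reactions of this class counted, the same change of level moves a barrier by 3.9 kcal/mol in the median and a pair's gap by 0.3 kcal/mol, sizes without sign; eight of ten gaps move by 0.8 kcal/mol or less; of the 44 pairs whose gap is called at B3LYP-D3(BJ)/def2-SVP, the order is kept at ωB97M-V/def2-TZVP by 39, turned round by none and too close to call for 5; this pair is among those counted.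

Where a further pair of the class comes in, the gap at B3LYP-D3(BJ)/def2-SVP carries over to ωB97M-V/def2-TZVP as it is, within 0.8 kcal/mol in eight cases of ten; a single barrier is another matter: its median move, 3.9 kcal/mol, is at least twice the gap's, 0.3 kcal/mol; none of these numbers says how accurate either level is.

Here the gap moves by 0.1 kcal/mol and so lies within the 0.8 kcal/mol that eight of ten keep; and the order stands: the lower barrier is the cyclobutyl member's at B3LYP-D3(BJ)/def2-SVP and at ωB97M-V/def2-TZVP.

How often such an estimate holds was counted on some computed cases of the class; for further cases it may hold less often.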